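How far does the barrier of this step differ when I take it from one level of theory to another?

The bonds to be made and broken stand in the drawn reaction, `CO[C:7]1=[C:6](OC)[C@@H:1](Cc2ccccc2)[C:4]1=O>>CO[C:7](/[C:6](OC)=[CH:1]\Cc1ccccc1)=[C:4]=O`. One bond has to break, C4-C1, and no bond between atoms that were apart has to be made. C4 is the carbonyl carbon, and C1 carries the benzyl group and one hydrogen. C7 and C6 each carry a methoxy group. The reactant is a ring of four carbon atoms. Once C4-C1 is gone, the chain has to rearrange its double bonds: C7-C6 drops to a single bond, C6-C1 rises to a double bond, and C4-C7 rises to a double bond as well.

The step drawn here, read from left to right, is an electrocyclic ring opening of a cyclobutenone to a vinylketene.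

The saddle point and the minima on both sides were optimised at B3LYP-D3(BJ)/def2-SVP in the gas phase, and every other level named here is a single point on those geometries. Three questions are open. How high is the saddle point above the reactant? How far does that number differ from level to level? What does the reaction energy come to at each level? The level is B3LYP-D3(BJ)/def2-SVP in the gas phase and the energies are given in electronic energy, unless something else is named; a barrier is counted from the reactant at its lowest located minimum.

Start with the differences, taking the two levels whose names share their first part with the name of the geometry's level. Set against B3LYP-D3(BJ)/def2-SVP, B3LYP/6-31G(d)//B3LYP-D3(BJ)/def2-SVP raises the barrier, counted from the reactant at its lowest located minimum, by 1.2 kcal/mol, both in electronic energy in the gas phase. For the second of this pair, set against B3LYP-D3(BJ)/def2-SVP, B3LYP-D3(BJ)/def2-TZVP//B3LYP-D3(BJ)/def2-SVP lowers the barrier, counted from the reactant at its lowest located minimum, by 2.2 kcal/mol, both in electronic energy in the gas phase. The next pair carries another name in front, and its two members differ in basis set. With the first of them, set against B3LYP-D3(BJ)/def2-SVP, M06-2X/6-311+G(d,p)//B3LYP-D3(BJ)/def2-SVP raises the barrier, counted from the reactant at its lowest located minimum, by 3.9 kcal/mol, both in electronic energy in the gas phase. With the second, set against B3LYP-D3(BJ)/def2-SVP, M06-2X/6-31G(d)//B3LYP-D3(BJ)/def2-SVP raises the barrier, counted from the reactant at its lowest located minimum, by 5.2 kcal/mol, both in electronic energy in the gas phase. One level remains, with a name of its own, and here set against B3LYP-D3(BJ)/def2-SVP, ωB97X-D/def2-SVP//B3LYP-D3(BJ)/def2-SVP raises the barrier, counted from the reactant at its lowest located minimum, by 7.1 kcal/mol, both in electronic energy in the gas phase.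

Now the barriers themselves, in the same order of levels, with the geometry's level in front. Keeping the structures of the saddle point and of the minima on both sides as B3LYP-D3(BJ)/def2-SVP gave them, the barrier in electronic energy above the reactant at its lowest located minimum in the gas phase is 32.2 kcal/mol at B3LYP-D3(BJ)/def2-SVP, 33.4 kcal/mol at B3LYP/6-31G(d), 30.0 kcal/mol at B3LYP-D3(BJ)/def2-TZVP, 36.1 kcal/mol at M06-2X/6-311+G(d,p), 37.4 kcal/mol at M06-2X/6-31G(d) and 39.3 kcal/mol at ωB97X-D/def2-SVP.

The last question concerns the two ends of the step, the opened vinylketene set against the closed ring. For these two molecules the calculation gives a reaction energy in electronic energy between the separate, relaxed molecules of the two sides at B3LYP-D3(BJ)/def2-SVP in the gas phase that comes to 16.9 kcal/mol. Next in the order stands a reaction energy in electronic energy between the separate, relaxed molecules of the two sides at B3LYP/6-31G(d)//B3LYP-D3(BJ)/def2-SVP in the gas phase that comes to 16.5 kcal/mol. Beside it comes a reaction energy in electronic energy between the separate, relaxed molecules of the two sides at B3LYP-D3(BJ)/def2-TZVP//B3LYP-D3(BJ)/def2-SVP in the gas phase that comes to 14.8 kcal/mol. The second pair brings a reaction energy in electronic energy between the separate, relaxed molecules of the two sides at M06-2X/6-311+G(d,p)//B3LYP-D3(BJ)/def2-SVP in the gas phase that comes to 17.6 kcal/mol, and then a reaction energy in electronic energy between the separate, relaxed molecules of the two sides at M06-2X/6-31G(d)//B3LYP-D3(BJ)/def2-SVP in the gas phase that comes to 19.1 kcal/mol. The list ends with a reaction energy in electronic energy between the separate, relaxed molecules of the two sides at ωB97X-D/def2-SVP//B3LYP-D3(BJ)/def2-SVP in the gas phase that comes to 21.8 kcal/mol.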